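Start with what sits on the ring of `C[C:1]1=[C:8](OC(C)C)[CH2:9][S:2](=O)(=O)[CH2:4]1`. C8 carries the isopropoxy group and its neighbour C1 carries a methyl group, and these two carbons share the ring double bond. C9 is a methylene next to C8, C4 is a methylene next to C1, and both methylenes are joined to S2, which bears two oxygens. The ring has five atoms. Each substituted ring carbon therefore has one methylene as its partner, and the sulfur bridges the two methylene ends.

The products are the diene `[CH2:4]=[C:1](C)[C:8](=[CH2:9])OC(C)C` and `O=[S:2]=O`. Sulfur leaves with both of its oxygens. C4-S2 and C9-S2 break, C9-C8 and C1-C4 each rise to a double bond, and C8-C1 drops to a single bond.

The forecaster reasoned that both carbon-sulfur bonds would break through a single transition state with no intermediate. It thought the isopropoxy group would be the stronger donor of the two substituents. It reasoned that positive character building at C4 would be relayed to C8, where the oxygen lone pair could support it. Breaking the bond at C9 should put charge where that oxygen would help less, so C4-S2 was expected to run ahead of C9-S2. The forecaster reasoned that extrusions of this kind would demand heat and that the two donors would take something off the barrier. It also argued that bond breaking would have to go a good way before the conjugation of the diene paid back, so the transition state should be central.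

Now the path. Energies are given in electronic energy at B3LYP-D3(BJ)/def2-SVP in the gas phase, unless something else is named, and a barrier is counted from the minimum at the reactant end of the path. Throughout, the bond orders are of Wiberg's kind, in the IAO basis.

What do the two bonds to sulfur look like at the top of the climb? At 46% of the stretch of the path in which the bonds change the electronic energy at B3LYP-D3(BJ)/def2-SVP in the gas phase is 18.0 kcal/mol above the minimum at the reactant end of the path, with C9-S2 at 2.05 Å (bond order 0.53), C4-S2 at 2.37 Å (0.33). Where along the reaction does this saddle lie? The transition state comes at 46% of the stretch of the path in which the bonds change. As for its position, the blind forecast that the transition state would be central holds: judged by how far the bond changes have come, the transition state is central.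

How high is the saddle for someone planning to run this? The calculation arrives at a barrier in electronic energy above the minimum at the reactant end of the path at B3LYP-D3(BJ)/def2-SVP in the gas phase that comes to 18.0 kcal/mol. Beside it stands a barrier in electronic energy above the minimum at the reactant end of the path at ωB97M-V/def2-TZVP//B3LYP-D3(BJ)/def2-SVP in the gas phase that comes to 31.7 kcal/mol. The blind forecast of 32.0 kcal/mol for the barrier in electronic energy above the minimum at the reactant end of the path at B3LYP-D3(BJ)/def2-SVP in the gas phase came out 14.0 kcal/mol too high.

Do the two carbon-sulfur bonds change together or one after the other? C4-S2 reaches half of its change at 41% of the stretch of the path in which the bonds change, and C9-S2 reaches half of its change at 58% of that stretch. C4-S2 is further along than C9-S2 at the transition state. The blind forecast that C4-S2 would change before C9-S2 along the path has the numbers leaning in its favour: they put C4-S2 ahead, though not by enough on every measure for a firm call.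

Past the saddle, on the way to the diene and the departing sulfur dioxide, the same two bonds are the ones to check again. At 74% of the stretch of the path in which the bonds change the electronic energy at B3LYP-D3(BJ)/def2-SVP in the gas phase is 12.3 kcal/mol above the minimum at the reactant end of the path, with C9-S2 at 2.32 Å (bond order 0.28), C4-S2 at 2.69 Å (0.10).

That leaves the overall shape of the reaction, from the ring at one end to the two products at the other. The blind forecast that the path would run in one stage holds: the path runs in one stage.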